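On seeing the structures, the forecaster pictured two hydrogen atoms moving in a single motion. The reactant `N[CH:4](NN[CH:7]=[O:5])[OH:2]` carries on C4 both a hydroxyl group, O2 with H2, and a hydrogen, H4. At the other end of the chain of two nitrogen atoms stands the formyl carbon C7 with its oxygen O5. In the product `N[C:4](NN[CH2:7][OH:5])=[O:2]` the former H4 sits on C7 and the former H2 sits on O5. Two bonds to hydrogen are given up and two are made.

How high would the climb be? The forecaster reasoned that the six reacting atoms would close a ring at the saddle point. It reasoned that the nitrogen chain joining C4 and C7 would make the arrangement bicyclic, and that this should add to the cost. The forecaster judged that moving a hydrogen from carbon to carbon would be the harder part and should set the barrier. The forecaster thought that the passage of the proton between the two oxygen atoms would be easy. How would the saddle point look? The forecaster expected a forming C7-H4 bond that would still be fairly long. It expected an O2-H2 bond that would be stretched only moderately. The forecaster concluded that the transition state should be called central.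

What has to be known before anything else is the geometry. Where does H4 start out? The optimised structures have C4-H4 measuring 1.11 Å at the reactant end of the path. Where is it at the top? The saddle point shows C4-H4 measuring 1.52 Å at the transition state and C7-H4 measuring 1.44 Å. On that second distance, the forecast of 1.35 Å for C7-H4 is 0.09 Å shorter than the calculated value and counts as a hit.

What of the proton H2? The path starts with O2-H2 measuring 0.98 Å at the reactant end of the path. At the top the computed geometry has O2-H2 measuring 1.11 Å at the transition state, with O5-H2 measuring 1.33 Å. The forecast of 1.15 Å for O2-H2 is 0.04 Å longer than the calculated value and counts as a hit.

Lengths alone do not tell how far a bond has changed, and a second measure is needed. A word on its meaning: the bond orders are of Wiberg's kind, in the IAO basis and the charges are IAO charges, at B3LYP-D3(BJ)/def2-SVP. For the hydrogen on carbon, C4-H4 has covered 57% of the way to its product bond order at the transition state, and C7-H4 has covered 51% of the way to its product bond order. For the proton, O2-H2 has covered 38% of the way to its product bond order, and O5-H2 has covered 39% of the way to its product bond order. Over the whole set, on average the four forming and breaking bonds stand at 46% of their change in bond order. As to the place of the saddle point on the path, the blind forecast that the transition state would be central holds: this is a central transition state.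

Which atoms move in the mode that crosses the top? The frequency analysis yields a single imaginary frequency of 1381i cm-1. Within it, of the stretching of the four forming and breaking bonds in the imaginary mode, C7-H4 makes up 36%, and of the stretching of the four forming and breaking bonds in the imaginary mode, C4-H4 makes up 34%.

There remains the height, and a height needs a convention: unless something else is named, an energy here is an electronic energy at ωB97M-V/def2-TZVP on geometries from B3LYP-D3(BJ)/def2-SVP in the gas phase, and a barrier is counted from the minimum at the reactant end of the path. The calculation finds a 56.7 kcal/mol barrier in electronic energy above the minimum at the reactant end of the path at ωB97M-V/def2-TZVP//B3LYP-D3(BJ)/def2-SVP in the gas phase. Set against that number, the blind forecast of 38.0 kcal/mol for the barrier in electronic energy above the minimum at the reactant end of the path at ωB97M-V/def2-TZVP//B3LYP-D3(BJ)/def2-SVP in the gas phase lies 18.7 kcal/mol under the calculated value.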